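Start with the organic partner, drawn here at the head of the step: `C/C(=C\C=O)CCC/C(C)=C/CC[C:3](C)=[O:4].[RuH:6]1<-2<-3<-4<-5<-6(<-[NH2:5]CC[N]1S(=O)(C)=O)<-[cH]1[c]2(C(C)C)[cH]3[cH]6[c]4([cH]51)C>>C/C(=C\C=O)CCC/C(C)=C/CC[C@@H:3](C)[OH:4].[Ru:6]1<-2<-3<-4<-5<-6([NH:5]CC[N]1S(=O)(C)=O)<-[cH]1[c]2([cH]6[cH]5[c]3([cH]41)C)C(C)C`. It is an open chain with an unsaturated aldehyde at one end, a methyl ketone at the other, and an internal alkene carrying a methyl group in between. Where does it sit against the metal? The two molecules make up one complex at the start and at the end. The ketone, C3-O4, is the group to watch. The drawing gives C3-O4 no bond to Ru6 at the start, and the aldehyde and the alkene pass through the step untouched, while C3 ends as a secondary alcohol carbon with one definite configuration. Both energies and geometries are those of OrbMol v2 (a neural network potential).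

What sits on the metal? In the starting complex Ru6 holds cymene and a mesylated ethylenediamine. The cymene is a six-membered aromatic ring with a methyl and an isopropyl group, held on Ru6 through its ring carbons. The diamine closes a five-membered ring with Ru6 through N5 and through its other nitrogen, which also carries the methanesulfonyl group. Ru6 carries the hydride H6, and N5 carries the proton H5. Which bonds change? In the drawing C3-H6 and O4-H5 form while Ru6-H6 and N5-H5 break. In kind, the step is a transfer of two hydrogens, one from ruthenium and one from nitrogen, to a carbonyl group. Afterwards the ruthenium complex keeps its cymene and its diamine, with a single hydrogen left on N5.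

Now the drawing leaves you questions. How far has each hydrogen travelled at the saddle point? Do they travel together, or does the hydride go ahead and stop? And what of the shape at the three points? Bond lengths at the start and the end are left out, as too few were checked. Take the hydride first: Ru6-H6 is 1.89 Å in the transition structure, and C3-H6 comes to 1.24 Å in the transition structure. Then the proton: N5-H5 is 1.19 Å at the saddle point, and at the transition state O4-H5 comes to 1.31 Å. At the saddle point the hydride lies nearer to carbon than to the metal but still bridges both, and the proton is on the move. O4-C3 is 1.33 Å at the transition state, and Ru6-N5 is 2.09 Å at the saddle point. The angle Ru6-H6-C3 is 148° at the saddle point, and at the saddle point the angle N5-H5-O4 comes to 165°. The path runs through to the alcohol, and it is less sure that no ion pair, with the hydride alone moved, lies on the way behind a saddle point of its own.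

OrbMol v2 was fitted to ωB97M-V/def2-TZVPD, and a small network taught at this level on like steps corrected the electronic energies. What does the climb cost you? Counting starts at the starting minimum, with gas-phase electronic energy. The step faces an 18.9 kcal/mol barrier. One arrangement and conformer of the partners was followed, and a lower one may exist. Where does it finish? The step ends 8.4 kcal/mol above its start, and you pay 10.5 kcal/mol for the reverse step. Zero-point energy is left out of the electronic energies, and a hydrogen moves in this step.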